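`O=[C:8]=[CH:7]/[CH:3]=[CH:9]\[CH:5]=[CH:2]/Cl`

A: Read the groups before anything else. C8, at one end of the open chain, carries the oxygen through a double bond and is doubly bonded to C7 as well, a ketene end; C2, at the other end, carries the chlorine and one hydrogen: `O=[C:8]=[CH:7]/[CH:3]=[CH:9]\[CH:5]=[CH:2]/Cl>>O=[C:8]1[CH:7]=[CH:3][CH:9]=[CH:5][C@H:2]1Cl`.

B: And between those two ends?

A: Four carbons, C7, C3, C9 and C5, each carrying one hydrogen. Double and single bonds alternate along the chain: C8-C7 double, C7-C3 single, C3-C9 double, C9-C5 single, C5-C2 double.

B: How are the ends placed in the drawing?

A: The double bond C3-C9 is drawn with C7 and C5 on the same side of it. The product joins C8 to C2, so a ring closes.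

B: What does that ring look like as drawn?

A: It has six members: C8, C7, C3, C9, C5 and C2. The oxygen stays on C8 as a carbonyl group, and the chlorine stays on C2.

B: Then which bonds change?

A: C8-C2 forms, and nothing breaks. C7-C3 rises to a double bond, and C9-C5 rises to a double bond. C8-C7, C3-C9 and C5-C2 each drop to a single bond.

B: What does this do to the two end carbons?

A: C2 starts as a doubly bonded carbon and ends with four single bonds, to C5, C8, the hydrogen and the chlorine, so it is a stereocentre in the product. C8 holds two neighbours in the reactant, the oxygen and C7, and three in the product, where C2 joins them.

B: How high is the barrier for this ring closure?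

A: Each number in a solvent rests on single points at the gas-phase geometries, in electronic energy at B3LYP-D3(BJ)/def2-SVP, and is set against the gas phase; the barrier is counted from the minimum at the reactant end of the path; up to 0.5 kcal/mol counts as about the same. The calculation assigns this ring closure a barrier of 15.6 kcal/mol in the gas phase. With the conductor-like model, acetonitrile lowers the barrier by 0.2 kcal/mol; toluene lowers it by 0.1 kcal/mol: both count as about the same as in the gas phase. With SMD, acetonitrile lowers the barrier by 0.5 kcal/mol; toluene lowers it by 0.5 kcal/mol: both count as about the same as in the gas phase.

B: For each solvent the two continuum models, the conductor-like one and SMD, give barriers within 0.5 kcal/mol of each other. By charge is meant the IAO charge. The labelled atoms are the chain carbons C8, C7, C3, C9, C5 and C2: at them C8-C2 forms, C7-C3 and C9-C5 each rise to a double bond, and C8-C7, C3-C9 and C5-C2 each drop to a single bond.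

A: Signs aside, the labelled atoms bear 0.14 e less charge at the transition state than at the reactant end of the path. Take 100 steps computed alike whose labelled atoms bear over 0.10 e less charge, signs aside, at the transition state: acetonitrile in the conductor-like model lowers the barrier in 31 of them, leaves it about the same in 36 and raises it in 33; this step is among the 36 with about the same barrier; in SMD acetonitrile leaves this step's barrier about the same.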